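Student: What happens in this step, and how high is the barrier?

Tutor: Start with the drawing, `[CH2:3]=[S+:2][O-:5].COC(=O)C[C:4]#[CH:7]>>COC(=O)C[C:4]1=[CH:7][O:5][S:2][CH2:3]1`, and look at what sits on each reacting atom. Partner A is `[CH2:3]=[S+:2][O-:5]`, which bears S2, C3 and O5, and partner B is `[CH:7]#[C:4]CC(=O)OC`, which bears C4 and C7. In partner A, S2 carries a formal positive charge and stands between C3, a bare methylene end, and O5, which carries a formal negative charge. In partner B, C4 and C7 are the two carbons of the triple bond. C7 bears a hydrogen, and C4 bears a methylene group that links it to the ester group.

The step drawn here, read from left to right, is a 1,3-dipolar cycloaddition of a sulfine (a thiocarbonyl oxide) to an alkyne.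

Two bonds have to form, C3-C4 and O5-C7, and they close a five-membered ring. As drawn, C3-S2 drops to a single bond and C4-C7 goes from triple to double. So the questions are these. How long are the new bonds at the transition state, and how far has each come? What has happened to the old bonds, including S2-O5, which is drawn single on both sides? Which partner's HOMO lies closer to the other's LUMO? And what does the climb cost?

The optimised structure has C3-C4 at 2.19 Å and O5-C7 at 2.18 Å at the transition state. Those distances compare with a C3-C4 distance of 1.52 Å at the product end of the path and an O5-C7 distance of 1.35 Å.

For the progress of the bonds, the bond orders are of Wiberg's kind, in the IAO basis and the charges are IAO charges, at B3LYP-D3(BJ)/def2-SVP. C3-C4 stands at 35% of its change in bond order at the transition state, and O5-C7 stands at 28% of its change in bond order. The bonds already present stand as C3-S2 with a bond order of 1.38, C4-C7 with a bond order of 2.48 and S2-O5 with a bond order of 1.17. The path runs in one stage, and the transition state is early.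

Now the frontier orbitals: the gap from the HOMO of partner A to the LUMO of partner B at B3LYP-D3(BJ)/def2-SVP, 7.3 eV, is larger than the gap from the HOMO of partner B to the LUMO of partner A at B3LYP-D3(BJ)/def2-SVP, 5.0 eV.

Energies come next, and what follows is electronic energy at ωB97M-V/def2-TZVP on geometries from B3LYP-D3(BJ)/def2-SVP in the gas phase, with each barrier counted from the separated molecules, wherever nothing else is named. The climb comes out as a barrier of 22.0 kcal/mol at ωB97M-V/def2-TZVP//B3LYP-D3(BJ)/def2-SVP in the gas phase, in electronic energy, above the separated molecules.

What does it take to bend each partner into shape? Here the electronic distortion energy of partner B at B3LYP-D3(BJ)/def2-SVP in the gas phase, 10.8 kcal/mol, is smaller than that of partner A, 12.5 kcal/mol. In the full balance, the 12.5 kcal/mol of electronic energy to distort partner A, the 10.8 kcal/mol of electronic energy to distort partner B and the electronic interaction energy of -11.9 kcal/mol between them add up to the barrier of 11.4 kcal/mol in electronic energy above the separated molecules at B3LYP-D3(BJ)/def2-SVP in the gas phase.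

And where does the step end? The calculation places it at a reaction energy of -53.2 kcal/mol at ωB97M-V/def2-TZVP//B3LYP-D3(BJ)/def2-SVP in the gas phase, in electronic energy, between the separate, relaxed molecules of the two sides.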